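What could the forecaster see? It had the structures, the bonds that change, the level and the medium. It had no number of the calculation. I stand in the same place for a moment and read the step as drawn: `Fc1ccccc1[C:9]1=[CH:8][C@@H:6]([SiH3:1])[CH:3]=[CH:7]1>>Fc1ccccc1[C:9]1=[CH:7][C@H:3]([SiH3:1])[CH:6]=[CH:8]1`.

The step drawn here, read from left to right, is a [1,5]-sigmatropic shift of a silyl group around a cyclopentadiene ring.

I commit to the atoms. The ring holds five carbon atoms. I walk around it: C9, C8, C6, C3, C7, and back to C9. The fluorophenyl group stands on C9. The silyl group, with Si1, stands on C6 on the left of the arrow. On the right it stands on C3. C6 and C3 are bonded to each other, and each lies two ring bonds from C9. One bond forms and one breaks. Si1-C6 breaks. Si1-C3 forms. The double bonds move as well. On the left they lie between C9 and C8 and between C3 and C7. On the right they lie between C9 and C7 and between C6 and C8. So C6-C8 rises to a double bond, and C7-C9 rises to a double bond. C3-C7 drops to a single bond, and C9-C8 drops to a single bond.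

Now I retell the forecaster's reasoning. The forecaster reasoned that C9 lies symmetrically between C6 and C3. It concluded that reactant and product would be the same compound. The transition state should then have Si1 bridging C3 and C6 at equal distance. The forecaster argued that silicon is large and polarizable. It expected the silyl group to migrate easily for that reason. The fluorophenyl group should have a small effect on the barrier. The forecaster guessed one figure for the barrier from these points. Both bonds to Si1 should be stretched to one shared length at the transition state. The forecaster inferred from the degeneracy that the transition state would be central.

I turn to the calculation. The saddle point comes with a single imaginary frequency of 372i cm-1. The path runs in one stage.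

I take the bond that breaks. The path opens with Si1-C6 at 1.92 Å at the reactant end of the path. The transition state has Si1-C6 at 2.16 Å at the transition state. The forecast of 2.25 Å for Si1-C6 was 0.09 Å too long, which counts as a hit.

Now the bond that forms. The optimised structure has Si1-C3 at 2.16 Å. The forecast of 2.25 Å for Si1-C3 was 0.09 Å too long, which counts as a hit. The path closes with Si1-C3 at 1.92 Å at the product end of the path.

How high is the pass? Energies are given in electronic energy at ωB97X-D/def2-SVP//B3LYP-D3(BJ)/def2-SVP in the gas phase, unless something else is named, and a barrier is counted from the minimum at the reactant end of the path. On the geometries optimised at B3LYP-D3(BJ)/def2-SVP, the saddle point's and those of the minima on both sides, the barrier in electronic energy above the minimum at the reactant end of the path in the gas phase comes to 14.1 kcal/mol at B3LYP-D3(BJ)/def2-SVP, 12.2 kcal/mol at M06-2X/6-31G(d), 11.7 kcal/mol at PBE0-D3(BJ)/def2-SVP, 11.2 kcal/mol at PBE0-D3(BJ)/def2-TZVP and 14.2 kcal/mol at ωB97X-D/def2-SVP. The blind forecast of 14.5 kcal/mol for the barrier in electronic energy above the minimum at the reactant end of the path at ωB97X-D/def2-SVP//B3LYP-D3(BJ)/def2-SVP in the gas phase was 0.3 kcal/mol too high, which counts as a hit.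

How far have the bonds come? Bond orders are Wiberg bond orders in the IAO basis and charges are IAO charges, at B3LYP-D3(BJ)/def2-SVP. The two bonds to Si1 stand at an Si1-C3 bond order of 0.42 at the transition state and an Si1-C6 bond order of 0.43. Around the ring I read a C6-C8 bond order of 1.35 beside a C3-C7 bond order of 1.35. The other pair shows a C7-C9 bond order of 1.39 beside a C9-C8 bond order of 1.39.

Charges next, atom by atom. C6 shows a charge of -0.35 e on C6 at the reactant end of the path, then a charge of -0.24 e on C6 at the transition state. C3 shows a charge of -0.16 e on C3 at the reactant end of the path, then a charge of -0.24 e on C3 at the transition state. Si1 shows a charge of 0.65 e on Si1 at the reactant end of the path, then a charge of 0.68 e on Si1 at the transition state.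

One question remains, the position of the saddle point. On average the two forming and breaking bonds stand at 50% of their change in bond order. The blind forecast that the transition state would be central holds: the saddle point is central.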